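Let us start with the bonds that have to be made and broken in this reaction: `O=[C:7]=[CH:4]Br.C[C:9]1=[CH:8]C1>>C[C@:9]12C[C@H:8]1[C@@H:4](Br)[C:7]2=O`. C4-C8 and C7-C9 are the two new bonds. No bond is lost altogether, but C4-C7 drops to a single bond and C9-C8 drops to a single bond.

What do you have on the left? The ketene `O=[C:7]=[CH:4]Br` has a backbone that runs oxygen, C7, C4: C7 holds one double bond to oxygen and another to C4, and C4 carries the bromine and one hydrogen. The partner `C[C:9]1=[CH:8]C1` is a three-membered ring, with C9 and C8 joined by the double bond and a methylene carbon as the third ring atom. C9 bears the methyl group and C8 bears one hydrogen.

Which end of the ketene goes to which end of that ring double bond? The drawn product answers this for you: C4, with its bromine, joins C8, and C7, with its oxygen, joins C9, the carbon with the methyl group. What ring do you get? Follow the atoms round in `C[C@:9]12C[C@H:8]1[C@@H:4](Br)[C:7]2=O`: C4, C7, C9, C8 and back to C4, a four-membered ring. C7 remains a carbonyl carbon, and its double bond to oxygen stays in place. The three-membered ring is still there too, so the product has two rings that share the C9-C8 edge. And the stereochemistry? The product as drawn has stereocentres at C4, C8 and C9, while neither reactant as drawn has any.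

How high is the barrier for this step?

No structure was relaxed in a solvent: each number there rests on single points at the gas-phase geometries and is set against the gas phase; energies are electronic, at B3LYP-D3(BJ)/def2-SVP, the barrier counted from the complex of the two partners; 0.5 kcal/mol or less counts as about the same. The calculation finds a barrier of 13.3 kcal/mol in the gas phase for this step. Keep in view what is being crossed: C4 and C8 are the atoms of one new bond, C7 and C9 those of the other. The conductor-like model lowers the barrier by 4.2 kcal/mol in acetonitrile and lowers it by 2.1 kcal/mol in toluene. SMD lowers the barrier by 4.1 kcal/mol in acetonitrile and lowers it by 1.7 kcal/mol in toluene. The conductor-like model and SMD lie within 0.5 kcal/mol of each other in the barrier, for each solvent. Charges are IAO charges. The labelled atoms are, as drawn, C4 and C7 of the ketene and C8 and C9 of the ring: at them C4-C8 and C7-C9 form, while C4-C7 and C9-C8 each drop to a single bond. The labelled atoms bear 0.31 e less charge, whatever its sign, at the transition state than at the reactant end of the path. In every 100 steps computed alike whose labelled atoms bear over 0.10 e less charge, signs aside, at the transition state, acetonitrile in the conductor-like model lowers the barrier in 31, raises it in 33 and leaves it about the same in 36: this step belongs to the 31 with the lower barrier; in SMD acetonitrile lowers this step's barrier.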